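`N#Cc1ccc(-c2ccc[c:5](-[c:3]3[n:8][o:7][c:1](=O)[o:2]3)c2)cc1`

The reactant holds a five-membered ring. C3 of that ring bears the aryl carbon C5 and stands between N8 and O2, while C1 stands between O7 and O2 and carries a carbonyl oxygen. C5 belongs to a benzene ring that has, meta to C5, a second benzene ring with a cyano group in its para position. The step as drawn is `N#Cc1ccc(-c2ccc[c:5](-[c:3]3[n:8][o:7][c:1](=O)[o:2]3)c2)cc1>>N#Cc1ccc(-c2ccc[c:5]([N:8]=[C:3]=[O:2])c2)cc1.O=[C:1]=[O:7]`. The step drawn here, read from left to right, is a loss of carbon dioxide from a dioxazolone to an isocyanate (the Lossen type). On the right of the arrow, N8 is bonded to C5 and doubly bonded to C3, C3 is doubly bonded to O2, and C1 and O7 have left as carbon dioxide. C5-N8 forms, and C5-C3, N8-O7 and C1-O2 break.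

The forecaster reasoned that N8-O7 would be the weakest link of the ring, a single bond between two electronegative atoms. It expected this bond to stretch first. The forecaster thought that C1-O2 should be much stronger and should lengthen only once N8-O7 was essentially gone. It reasoned that the shift of C5 from C3 onto N8 should belong to the later part of the path. The forecaster concluded that most of the geometric change would come behind the saddle point, so the transition state should be early. It expected two distinct stages along the path. The forecaster judged that the biaryl group should neither help nor hinder the shift much, so the barrier should be typical for a ring of this kind.

For the path itself, what follows is electronic energy at B3LYP-D3(BJ)/def2-SVP in the gas phase wherever nothing else is named, with each barrier counted from the minimum at the reactant end of the path. The charges are IAO charges and the bond orders are of Wiberg's kind, in the IAO basis. Watching C5 and N8, with O7 and C1 beside them, one finds that 2% into the stretch of the path in which the bonds change, the electronic energy at B3LYP-D3(BJ)/def2-SVP in the gas phase stands at 11.7 kcal/mol above the minimum at the reactant end of the path; C5-N8 is 2.40 Å long (bond order 0.01), C5-C3 is 1.50 Å long (0.99), N8-O7 is 1.46 Å long (0.95), C1-O2 is 1.52 Å long (0.83).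

Where on this path does the saddle point stand? The transition state lies at 36% of the stretch of the path in which the bonds change. The calculation gives a barrier in electronic energy above the minimum at the reactant end of the path at B3LYP-D3(BJ)/def2-SVP in the gas phase that comes to 42.3 kcal/mol. Beside it stands a barrier in electronic energy above the minimum at the reactant end of the path at ωB97M-V/def2-TZVP//B3LYP-D3(BJ)/def2-SVP in the gas phase that comes to 45.0 kcal/mol. The blind forecast of 29.0 kcal/mol for the barrier in electronic energy above the minimum at the reactant end of the path at B3LYP-D3(BJ)/def2-SVP in the gas phase lies 13.3 kcal/mol under the calculated value. As to the place of the saddle point, the blind forecast that the transition state would be early does not hold: judged by how far the bond changes have come, the transition state is central.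

Do the bonds change together or one after the other? Along the path C5-N8 lags behind N8-O7, and along the path C5-C3 lags behind C1-O2. On the ring bonds, N8-O7 is half changed at 29% of the stretch of the path in which the bonds change, and C1-O2 is half changed at 19% of that stretch. On the sequence of these two, the blind forecast that N8-O7 would change before C1-O2 along the path has the numbers leaning against it: they put C1-O2 ahead, though not by enough on every measure for a firm call. The forecast that the path would run in two stages does not hold: the path runs in one stage.

The remaining bonds to look at are C5-N8 and C5-C3. For these two, the calculation has it that 76% into the stretch of the path in which the bonds change, the electronic energy at B3LYP-D3(BJ)/def2-SVP in the gas phase stands at 4.6 kcal/mol above the minimum at the reactant end of the path; C5-N8 is 1.58 Å long (bond order 0.78), C5-C3 is 1.79 Å long (0.28), N8-O7 is 2.54 Å long (0.00), C1-O2 is 2.49 Å long (0.02). At 76% of that stretch the path is not yet at its end: the energy there lies 50.9 kcal/mol above the minimum at the product end of the path. The whole step comes to a reaction energy of -46.3 kcal/mol in electronic energy between the minima at the two ends of the path at B3LYP-D3(BJ)/def2-SVP in the gas phase.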